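Which bonds are new and which are gone when the step `COC[N+:1](=[CH2:2])[CH-:3][C:5](C)=[C:10](C)[CH3:6]>>COC[N:1]([CH3:2])/[CH:3]=[C:5](/C)[C:10](C)=[CH2:6]` is read from left to right?

In the reactant `[CH2:2]=[N+:1]([CH-:3][C:5](C)=[C:10](C)[CH3:6])COC`, N1 bears a methoxymethyl group and the formal positive charge, and it is double-bonded to the methylene carbon C2. Its neighbour C3 is a methine carbon with the formal negative charge. C3 is joined to C5, which bears a methyl group and is double-bonded to C10. C10 bears two methyl groups, and one of them is C6, the carbon that holds H6. The product `C=C(C)/C(C)=C\N(C)COC` has no formal charges. The step drawn here, read from left to right, is a [1,6] shift of hydrogen from a methyl group, cis to the dipole on the far carbon of the vinyl group, to the methylene end of a vinyl azomethine ylide, giving an N-methyl-1-aminodiene.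

Each side is a single molecule made of the same atoms. One bond forms and one breaks in the drawing: H6-C2 is new on the product side, and H6-C6 is gone. In the product, C2 is a methyl carbon on N1, and C6 is the methylene end on C10. N1-C2 drops to a single bond. C5-C3 rises to a double bond, C10-C5 drops to a single bond, and C6-C10 rises to a double bond. The two double bonds of the product, C5-C3 and C6-C10, are linked through C10-C5, and this diene chain is attached to N1 at C3.

Throughout this class one molecule becomes another; everything here is at B3LYP-D3(BJ)/def2-SVP in the gas phase, the geometries and harmonic frequencies too; for both reaction energies the reactant side's energy is taken off the product side's: a difference between the reactant and the product, each at its lowest located minimum; free energies are for ideal gases at 298.15 K, each species at 1 atm; the entropy term of a correction is minus that temperature times the change of entropy, so a loss of entropy gives it a plus sign. In electronic energy the reaction energy is -24.8 kcal/mol, in free energy -23.8 kcal/mol: this step's correction comes to +1.0 kcal/mol. Across all classes, over 17,607 computed steps in which one molecule becomes another (none larger than 26 non-hydrogen atoms), the middle one of the corrections is +0.1 kcal/mol; four in five stay between -1.6 kcal/mol and +3.1 kcal/mol; so the rule by the count of molecules reads, for a step of no known class: its electronic reaction energy unchanged, with 3.0 kcal/mol as the margin. The 127 steps counted for this class have their median correction at +1.4 kcal/mol, and four in five of the corrections lie between +0.3 kcal/mol and +2.5 kcal/mol; this step lies inside that range. For a further step of the class: add 1.4 kcal/mol to its electronic reaction energy to obtain the one in free energy; margin 1.1 kcal/mol, and at least four in five of the counted corrections lie that near the median; the two margins come from how far the corrections scatter; the error of the level itself is in neither; 1.1 kcal/mol on a median correction of 1.4 kcal/mol: more than half: what the class adds for a further step is the direction of the correction more than a number. Worked on this step, the rule by the count of molecules keeps -24.8 kcal/mol; the calculation has -23.8 kcal/mol; the two lie 1.0 kcal/mol apart, inside the count's margin of 3.0 kcal/mol. The class's rule on this step: -24.8 kcal/mol plus 1.4 kcal/mol gives -23.4 kcal/mol, which lies 0.4 kcal/mol from the computed -23.8 kcal/mol, inside the class's margin of 1.1 kcal/mol; here the class's rule comes nearer.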